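Which bonds have to be made and broken in `O=[C:8]=[C:6](Cl)Cl.Cl[C:1]#[CH:2]>>O=[C:8]1[C:6](Cl)(Cl)[CH:2]=[C:1]1Cl`? As drawn, from left to right, this step is a [2+2] cycloaddition of a ketene with an alkyne to a cyclobutenone. On the left stands the ketene: C8 is its middle carbon, double-bonded to oxygen and to C6, and C6 carries two chlorines. Its partner is the alkyne, with a triple bond C1-C2, a chlorine on C1 and a hydrogen on C2. On the right stands a single molecule, the cyclobutenone, with a ring of four carbons. C6-C2 forms, joining the carbon with two chlorines to the carbon with the hydrogen. C8-C1 forms, joining the carbonyl carbon to the carbon with the remaining chlorine. No pair of atoms loses its bond outright. C6-C8 drops to a single bond, and C1-C2 drops to a double bond. Each reaction energy is taken between the separate, relaxed molecules of the two sides; the comparison is of electronic energies in the gas phase; one set of geometries, optimised at B3LYP-D3(BJ)/def2-SVP, serves both levels. For this step the calculation gives a reaction energy of -61.9 kcal/mol at B3LYP-D3(BJ)/def2-SVP and of -59.9 kcal/mol at ωB97M-V/def2-TZVP: the reaction energy shifts by +2.0 kcal/mol. Among the 76 steps counted for this class, the same change of level shifts the reaction energy by +2.2 kcal/mol in the median, by +0.3 kcal/mol to +3.5 kcal/mol in eight of ten; this step is among those counted and lies inside that span. As to a further step of the class, its reaction energy at B3LYP-D3(BJ)/def2-SVP plus 2.2 kcal/mol stands for the one at ωB97M-V/def2-TZVP, give or take 1.9 kcal/mol, that span's farthest reach from its median; the margin tells how well the one level can stand in for the other in this class, not how accurate either is. For this step the rule yields -61.9 kcal/mol plus 2.2 kcal/mol, that is -59.7 kcal/mol; the calculation at ωB97M-V/def2-TZVP has -59.9 kcal/mol, a gap of 0.2 kcal/mol, inside the margin.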